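Two bonds have to break in `CCOC(=O)[C:5]1=[CH:9][CH2:3][C:7](=[O:4])[C@@H:6]1C>>CCOC(=O)/[C:5]([CH:9]=[CH2:3])=[CH:6]\C.[C-:7]#[O+:4]`, C3-C7 and C6-C7, and no new one has to be made between atoms that start apart. Both of them end on C7, the ketone carbon, which leaves the ring with O4 still attached.

The reactant `CCOC(=O)[C:5]1=[CH:9][CH2:3][C:7](=[O:4])[C@@H:6]1C` is a five-membered ring, running C5, C9, C3, C7, C6 and back to C5. C5 carries the ethyl ester group and is double-bonded to C9. C9 bears one hydrogen, C3 is a methylene, and C6 bears a methyl group and one hydrogen and is the stereocentre. In the reactant C3-C9 and C5-C6 are single bonds, and C9-C5 is the one carbon-carbon double bond of the ring.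

Take C7 and O4 out of the ring and an open chain of four carbons remains: C3, C9, C5 and C6, with the ester group on C5 and the methyl group on C6. Each chain end, C3 and C6, has lost its bond to C7, and its valence has to be made up. C3-C9 rises to a double bond. C5-C6 rises to a double bond. C9-C5 drops to a single bond. The result is the diene `[CH2:3]=[CH:9]/[C:5](=[CH:6]/C)C(=O)OCC`, and the stereocentre at C6 is gone.

No hydrogen changes its atom: C3 keeps two, C9 keeps one and C6 keeps one. The ethyl ester group and the methyl group take no part in the bond changes as drawn. The fragment that leaves is carbon monoxide, `[C-:7]#[O+:4]`, where C7-O4 is drawn as a triple bond, with a formal minus on C7 and a formal plus on O4.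

All of this belongs to one reaction step. The question is how high its saddle point stands.

Each number in a solvent rests on single points at the gas-phase geometries, in electronic energy at B3LYP-D3(BJ)/def2-SVP, and is set against the gas phase; the barrier is counted from the minimum at the reactant end of the path; up to 0.5 kcal/mol counts as about the same. The calculation finds a barrier of 51.6 kcal/mol in the gas phase for this step. For acetonitrile, the conductor-like model raises the barrier by 2.4 kcal/mol; SMD raises it by 3.8 kcal/mol. For toluene, the conductor-like model raises the barrier by 1.3 kcal/mol; SMD raises it by 2.8 kcal/mol. In the conductor-like model the barrier comes out 1.1 kcal/mol higher in acetonitrile than in toluene. By charge is meant the IAO charge. The labelled atoms are the ring carbons C3, C5, C6, C7 and C9 and the ketone oxygen O4: C3-C7 and C6-C7 break at C7, C3-C9, C5-C6 and C7-O4 gain bond order, and C9-C5 drops to a single bond. At the transition state the labelled atoms bear 0.38 e less charge, signs aside, than at the reactant end of the path. In every 100 steps computed alike whose labelled atoms bear over 0.10 e less charge, signs aside, at the transition state, acetonitrile in the conductor-like model lowers the barrier in 31, raises it in 34 and leaves it about the same in 35: this step belongs to the 34 with the higher barrier; in SMD acetonitrile raises this step's barrier.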